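`FC(F)(F)c1cccc(/[C:6]([CH3:8])=[CH:2]/[CH:1]=[O:5])c1`

Start with what sits on the reacting atoms. C6 carries a methyl group, C8, and a phenyl ring bearing a trifluoromethyl group, and C6 is double-bonded to C2. C2 is joined to C1, the aldehyde carbon, and O5 is the aldehyde oxygen. H8 is one of the three hydrogens on C8. The reaction as drawn is `FC(F)(F)c1cccc(/[C:6]([CH3:8])=[CH:2]/[CH:1]=[O:5])c1>>FC(F)(F)c1cccc([C:6](=[CH2:8])/[CH:2]=[CH:1]\[OH:5])c1`.

As drawn, from left to right, this step is a [1,5] sigmatropic shift of hydrogen from a methyl group, cis to the carbonyl group, to the oxygen of an enone or enal, giving a dienol.

The drawing takes H8 off C8 and puts it on O5, so H8-C8 breaks and H8-O5 forms. The double bonds shift with it: C8-C6 rises to a double bond and C2-C1 rises to a double bond, while C6-C2 drops to a single bond and C1-O5 drops to a single bond.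

From these structures one would expect a single passage with no intermediate and no hidden second stage. The forecaster reasoned that neither bond change should run clearly ahead of the other. The forecaster judged the methyl carbon-hydrogen bond to be strong, so the barrier should be high. The forecaster argued that a carbon-oxygen double bond is worth more than the carbon-carbon double bond traded for it, so the step should be uphill and the transition state should lie late.

For the calculation, unless the sentence names something else, read every energy as electronic energy at B3LYP-D3(BJ)/def2-SVP in the gas phase and every barrier as measured from the minimum at the reactant end of the path. For the bonds, charges are IAO charges and bond orders are Wiberg bond orders in the IAO basis.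

Where on the path does the transition state lie? The transition state comes at 42% of the stretch of the path in which the bonds change. The bonds to watch there are H8-C8 and H8-O5: 42% of the way along the stretch of the path in which the bonds change, the electronic energy at B3LYP-D3(BJ)/def2-SVP in the gas phase lies 26.2 kcal/mol above the minimum at the reactant end of the path; H8-O5 measures 1.25 Å (bond order 0.42), H8-C8 measures 1.40 Å (0.43).

How do those two stand against each other at that point? H8-C8 and H8-O5 are about equally far along at the transition state.

And how does the transition state rate by its bond orders? The blind forecast that the transition state would be late does not hold: early or late is judged here by the bond orders: on average the two forming and breaking bonds have come 53% of their way at the transition state (early under 40%, late over 60%), which makes it central; the place on the way, in per cent of the stretch, is a second measure.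

The midpoint of each change comes next: H8-C8 reaches half of its change at 40% of the stretch of the path in which the bonds change, and H8-O5 reaches half of its change at 42% of that stretch.

Do H8-C8 and H8-O5 change together, or one after the other? The blind forecast that the two bonds would change together along the path is left without a verdict here.

As to the shape of the path, the forecast that the path would run in one stage holds: along the path the bonds change in one stage.

For the height of the climb, the calculation gives a barrier of 28.1 kcal/mol in electronic energy above the minimum at the reactant end of the path at ωB97M-V/def2-TZVP//B3LYP-D3(BJ)/def2-SVP in the gas phase. Beside it stands a barrier of 26.2 kcal/mol in electronic energy above the minimum at the reactant end of the path at B3LYP-D3(BJ)/def2-SVP in the gas phase. The blind forecast of 37.0 kcal/mol for the barrier in electronic energy above the minimum at the reactant end of the path at B3LYP-D3(BJ)/def2-SVP in the gas phase was 10.8 kcal/mol too high.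

Then the bonds to read again are H8-O5 and H8-C8: 97% of the way along the stretch of the path in which the bonds change, the electronic energy at B3LYP-D3(BJ)/def2-SVP in the gas phase lies 13.2 kcal/mol above the minimum at the reactant end of the path; H8-O5 measures 0.98 Å (bond order 0.77), H8-C8 measures 1.91 Å (0.07).

From the point at 97% of that stretch the energy has 3.5 kcal/mol yet to fall to the minimum at the product end of the path. The step carries a 9.7 kcal/mol reaction energy in electronic energy between the minima at the two ends of the path at B3LYP-D3(BJ)/def2-SVP in the gas phase.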